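Question: follow the fragmentation of `C=C(CCN)N(C)O` into `C=C(C)N(C)O` and `C=N` along its computed path, and say where the transition state lies and how high the barrier is.

Answer. Start at the reactant end, with every bond as drawn in `CN(O)[C:9](=[CH2:7])[CH2:8][CH2:3][NH2:4]`. The carbon C9 carries the nitrogen substituent with its methyl and hydroxyl groups, a double bond to the methylene carbon C7, and a single bond to C8. From C8 the chain runs on through C3 to the amine nitrogen N4, which holds the hydrogen H4. The products are `CN(O)[C:9]([CH3:7])=[CH2:8]` and `[NH:4]=[CH2:3]`. Reading one side against the other gives the list of changes. C7-H4 forms. N4-H4 breaks. C8-C3 breaks. C3-N4 rises to a double bond, C8-C9 rises to a double bond, and C9-C7 drops to a single bond. The substituent on C9 keeps all its bonds. The reacting atoms H4, C7, C9, C8, C3 and N4 form a ring of six atoms at the transition state.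

Three things are open. How many stages does the path have? Where on it does the transition state lie? How high is the barrier?

Two conventions come in here: bond orders are Wiberg bond orders in the IAO basis, and the level is B3LYP-D3(BJ)/def2-SVP in the gas phase and the energies are given in electronic energy, unless something else is named; a barrier is counted from the minimum at the reactant end of the path.

On the number of stages, the path has a single stage.

The place to look now is the hydrogen H4 between N4 and C7, and beside it the carbon-carbon bond that has to open. In the calculation, 25% into the stretch of the path in which the bonds change, the electronic energy at B3LYP-D3(BJ)/def2-SVP in the gas phase stands at 27.8 kcal/mol above the minimum at the reactant end of the path; C7-H4 is 1.72 Å long (bond order 0.13), N4-H4 is 1.05 Å long (0.77), C8-C3 is 1.90 Å long (0.78).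

Next comes the position of the saddle point. The calculation finds that the transition state comes at 40% of the stretch of the path in which the bonds change, and judged by how far the bond changes have come, the transition state is central.

How do the three bonds that are made or lost stand relative to this place? For the hydrogen's new partner, C7-H4 is half changed at 38% of the stretch of the path in which the bonds change, and for its old one, N4-H4 is half changed at 37% of that stretch. For the carbon-carbon bond, C8-C3 is half changed at 42% of that stretch.

Beyond the saddle point the same three distances are again the ones to watch, now on the product side of the path. There, 50% into the stretch of the path in which the bonds change, the electronic energy at B3LYP-D3(BJ)/def2-SVP in the gas phase stands at 39.8 kcal/mol above the minimum at the reactant end of the path; C7-H4 is 1.17 Å long (bond order 0.73), N4-H4 is 1.64 Å long (0.19), C8-C3 is 2.09 Å long (0.36).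

What remains is the height of the climb. The path's own top corresponds to a barrier in electronic energy above the minimum at the reactant end of the path at B3LYP-D3(BJ)/def2-SVP in the gas phase that comes to 42.2 kcal/mol. On the same geometries, the second computed level yields a barrier in electronic energy above the minimum at the reactant end of the path at ωB97M-V/def2-TZVP//B3LYP-D3(BJ)/def2-SVP in the gas phase that comes to 49.2 kcal/mol.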